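`FC(F)(F)[C:6]([C+](Cl)[CH:8]=[CH2:7])=[CH2:1]`

A trifluoromethyl group sits on C6 and a chlorine sits on the carbon next to it, the cationic centre, in `FC(F)(F)[C:6]([C+](Cl)[CH:8]=[CH2:7])=[CH2:1]>>FC(F)(F)[C:6]1=C(Cl)[CH+:8][CH2:7][CH2:1]1`. The step drawn here, read from left to right, is a 4 pi electrocyclic ring closure of a pentadienyl cation.

What is the reactant? The cation `FC(F)(F)[C:6]([C+](Cl)[CH:8]=[CH2:7])=[CH2:1]` is an open chain of five carbons, with the trifluoromethyl group as its one carbon branch. C1 and C7 are the two ends of that chain, each a methylene end with two hydrogens and no other group. C1 is double-bonded to C6, and C7 is double-bonded to C8. The middle carbon of the chain is unlabelled: it is bonded to C6 and to C8, and it bears the chlorine and, as drawn, the formal positive charge.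

What sits on the inner atoms of the chain? C6 bears the trifluoromethyl group and no hydrogen. C8 bears one hydrogen and no other group. The two halves of the chain therefore differ: the C1 side holds the trifluoromethyl group, and the C7 side holds only hydrogens.

Which bonds change? One bond forms between the two ends of the chain: C7-C1 forms, and no bond breaks. C7-C8 drops to a single bond. C6-C1 drops to a single bond.

What is new in the product? The cation `FC(F)(F)[C:6]1=C(Cl)[CH+:8][CH2:7][CH2:1]1` is a five-membered carbon ring with the chlorine and the trifluoromethyl group on neighbouring ring atoms. C1 and C7 are now linked methylene groups, a double bond joins C6 to the chlorine-bearing carbon, and the formal positive charge stands on C8.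

Counted from the reactant at its lowest located minimum: electronic energies, gas phase, geometries from B3LYP-D3(BJ)/def2-SVP throughout. Between B3LYP-D3(BJ)/def2-SVP and B3LYP-D3(BJ)/def2-TZVP this step's barrier moves by -1.2 kcal/mol: from 14.9 kcal/mol to 13.7 kcal/mol. Over 87 steps of the class, computed alike, that change has a median of +0.1 kcal/mol; its middle eight tenths run from -0.8 kcal/mol to +0.4 kcal/mol: this step lies under the lower end of that span. Between B3LYP-D3(BJ)/def2-SVP and B3LYP-D3(BJ)/def2-TZVP the class's median move is small, +0.1 kcal/mol: on a next step of this class computed alike it is the allowance that counts: 0.9 kcal/mol around the barrier at B3LYP-D3(BJ)/def2-SVP with the median added, as in eight of ten or more of these steps. For this step the sum is 15.0 kcal/mol and the barrier at B3LYP-D3(BJ)/def2-TZVP 13.7 kcal/mol: 1.3 kcal/mol apart, outside the allowance; taken as it is, the barrier at B3LYP-D3(BJ)/def2-SVP misses that at B3LYP-D3(BJ)/def2-TZVP by 1.2 kcal/mol; this step is one of the 87 steps counted.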